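`COC[C@@H:4]([C:8](C)=[O:3])[SiH:2](C)C>>COC/[CH:4]=[C:8](/C)[O:3][SiH:2](C)C`

`C[C:8](=[O:3])[C@H:4](c1ccoc1)[SiH:2](C)C>>C/[C:8]([O:3][SiH:2](C)C)=[CH:4]/c1ccoc1`

Read from left to right, both reactions drawn here are of one class: each is a 1,3-shift of a silyl group from carbon to oxygen.

One thing differs between the two drawings: the group on C4, methoxymethyl in the methoxymethyl member and 3-furyl in the 3-furyl member. That group sits directly on a reacting atom, one that loses a bond. The methoxymethyl group is a methylene carrying a methoxy group, an open chain with an ether oxygen. The 3-furyl group is a five-membered ring holding one oxygen. Everything else is shared. Each reactant is a methyl ketone: C8 bears a methyl group and is double-bonded to O3. Its other neighbour, C4, also bears one hydrogen and Si2, and Si2 carries one hydrogen and two methyl groups. The bond changes are common to both members: Si2-O3 forms and Si2-C4 breaks, while C8-O3 drops to a single bond and C4-C8 rises to a double bond. Each product is a silyl enol ether. C4 keeps its hydrogen and its varied group, C8 keeps its methyl group, and O3 links C8 to Si2, which still has its hydrogen and two methyl groups.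

Which barrier is the lower is said only for gaps over 1.0 kcal/mol; every barrier below is an electronic energy at B3LYP-D3(BJ)/def2-SVP; the energies in both media rest on the geometries optimised in the gas phase; the two barriers have the same kind of zero: the reactant at its lowest located minimum.

The methoxymethyl member's barrier stands at 36.7 kcal/mol and the 3-furyl member's at 35.2 kcal/mol in the gas phase: the two lie 1.5 kcal/mol apart, and the 3-furyl member has the lower barrier.

For the methoxymethyl member the barrier in a conductor-like polarizable continuum model of acetonitrile is 36.4 kcal/mol, for the 3-furyl member it is 35.9 kcal/mol: the two lie 0.5 kcal/mol apart, too close to call.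

The change from the gas phase to the conductor-like model of acetonitrile moves the methoxymethyl member's barrier by -0.3 kcal/mol and the 3-furyl member's by +0.7 kcal/mol; the 3-furyl member's barrier less the methoxymethyl member's makes a gap of -1.5 kcal/mol before the change and of -0.5 kcal/mol after, a move of 1.0 kcal/mol.

Among 196 counted pairs that 185 reactions of the class form, a gap moves by 0.5 kcal/mol in the median where a barrier moves by 0.8 kcal/mol (sizes alone), and by 0.9 kcal/mol or less in eight pairs of ten; 127 of the pairs have a gap that is called in the gas phase: in the conductor-like model of acetonitrile the order is kept in 114 of these, turned round in none and too close to call in 13; the count takes in this pair too.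

As for a further pair of this class, take the gap in the gas phase as the estimate of the gap in the conductor-like model of acetonitrile, usually to within 0.9 kcal/mol; a barrier by itself moves by 0.8 kcal/mol in the median, more than a gap (0.5 kcal/mol) but less than twice as far; these numbers leave aside how near the continuum model comes to the truth.

Here the gap moves by 1.0 kcal/mol, which is beyond the allowance of 0.9 kcal/mol; the order of the two is called in the gas phase and too close to call in the conductor-like model of acetonitrile.

How often such an estimate holds was counted on some computed cases of the class; for further cases it may hold less often.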